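In `[H]/N=[C:3]1/C[C:9]1(O)[OH:2].O=[C:6]=[O:4]>>[H]/N=[C:3](/C[C:9](O)=[O:2])[C:6](=O)[OH:4]`, a nitrogen bearing one hydrogen is double-bonded to the ring carbon C3, and the adjacent ring carbon C9 carries two hydroxyl groups, one of them the O2-H2 group. In this step, as in every member of its class, a carbon-carbon bond forms, a hydrogen-oxygen bond forms, a carbon-carbon bond breaks, a hydrogen-oxygen bond breaks, a carbon-oxygen single bond becomes a double bond and a carbon-oxygen double bond becomes a single bond; the members are steps that start from two molecules, all from a public data set and recomputed here. Of a structure only the changing bonds, and which of them have an atom in common, decide on membership; 10 non-hydrogen atoms is the largest member's size. The ring molecule `[H]/N=[C:3]1/C[C:9]1(O)[OH:2]` is a three-membered carbon ring made of C3, C9 and a methylene carbon, which links the two besides their direct bond C9-C3. Its partner `O=[C:6]=[O:4]` is carbon dioxide, in which C6 is double-bonded to O4 and to a further oxygen. C6-C3 forms at the imine carbon, and C9-C3 breaks, which opens the three-membered ring. H2 passes from one oxygen to the other: O2-H2 breaks and O4-H2 forms. C9-O2 rises to a double bond and C6-O4 drops to a single bond. At the saddle point C3, C6, O4, H2, O2 and C9 are the reacting atoms, in a ring of six atoms. The product `[H]/N=[C:3](/C[C:9](O)=[O:2])[C:6](=O)[OH:4]` is an open chain in which C3 bears a new carboxylic acid group built on C6, and C9 is now the carbon of a carboxylic acid group, joined to C3 through the methylene carbon. Geometries from B3LYP-D3(BJ)/def2-SVP; on them electronic energies in the gas phase, barriers from the separated molecules. -4.5 kcal/mol: by so much this step's barrier moves from B3LYP/def2-SVP, 24.8 kcal/mol, to B3LYP-D3(BJ)/def2-SVP, 20.3 kcal/mol. Over 119 steps of the class, computed alike, that change has a median of -6.4 kcal/mol; its middle eight tenths run from -8.1 kcal/mol to -5.0 kcal/mol: this step lies over the upper end of that span. An estimate for a next step of the class computed alike: its barrier at B3LYP/def2-SVP and the class's median on top, 1.7 kcal/mol either way, for the barrier at B3LYP-D3(BJ)/def2-SVP; eight of ten or more of the counted steps bear that out. Taken as it is, this step's barrier at B3LYP/def2-SVP misses the one at B3LYP-D3(BJ)/def2-SVP by 4.5 kcal/mol; the class's median added gives a sum of 18.4 kcal/mol, 1.9 kcal/mol away: outside the allowance. This step is itself among the 119 steps counted.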